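The bonds to be made in `C[C:2]#[N+:5][CH2-:7].CC(C)[C:1]#[C:9]C>>CC(C)[C:1]1=[C:9](C)[C:2](C)=[N:5][CH2:7]1` are C2-C9 and C7-C1, and none is drawn as breaking. As drawn, from left to right, this step is a 1,3-dipolar cycloaddition of a nitrile ylide to an alkyne.

What is each molecule? The ylide, `[CH2-:7][N+:5]#[C:2]C`, has a reacting chain that runs C2, N5, C7. C2 carries a methyl group and is joined by a triple bond to N5, which bears a formal positive charge, and C7 is a methylene end with a formal negative charge. The alkyne, `C[C:9]#[C:1]C(C)C`, has its triple bond between C1 and C9; C1 carries an isopropyl group and C9 a methyl group.

Which ends meet? The two carbons that carry methyl groups, C2 and C9, are paired, and the methylene end C7 is paired with C1, the carbon with the isopropyl group.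

What stands at the end? The product, `C[C:2]1=[N:5][CH2:7][C:1](C(C)C)=[C:9]1C`, is a five-membered ring of four carbons and one nitrogen, with no formal charges. C9-C1 drops to a double bond, and the link between C2 and N5, drawn triple in the ylide, is drawn double in the ring.

All barriers rest on electronic energies from B3LYP-D3(BJ)/def2-SVP; every barrier is taken from the separated molecules; no structure was relaxed in a solvent model: each such model acts on the gas-phase geometries as they are. This step's barrier stands at 9.0 kcal/mol in the gas phase and at 10.7 kcal/mol in a conductor-like polarizable continuum model of acetonitrile; the shift with the change of medium is +1.7 kcal/mol. Among the steps counted for the class, 305 in all, the same change of medium shifts the barrier by +1.8 kcal/mol in the median, and by +1.1 kcal/mol to +2.6 kcal/mol in eight of ten; this step is one of the counted; it lies within that span. Turning to a further step of this class, the barrier in the conductor-like model of acetonitrile is estimated as the one in the gas phase plus 1.8 kcal/mol, in most cases within 0.8 kcal/mol (so far does the span reach from its median); that margin is on the change of medium alone. With this step's own numbers the rule reads 9.0 kcal/mol plus 1.8 kcal/mol, or 10.8 kcal/mol, beside 10.7 kcal/mol computed in the conductor-like model of acetonitrile; the gap, 0.1 kcal/mol, lies inside the margin; without the 1.8 kcal/mol of the rule the gap is 1.7 kcal/mol.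

How often such an estimate holds was counted on some computed cases of the class; for further cases it may hold less often.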